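In `C/[N:9]=[C:4](\CC#N)[O:3][c:8]1ccccc1>>C[N:9]([C:4](CC#N)=[O:3])[c:8]1ccccc1`, the bond to make is C8-N9 and the bond to break is C8-O3. As drawn, from left to right, this step is a Chapman rearrangement.

Notes on the reactant, `C/[N:9]=[C:4](\CC#N)[O:3][c:8]1ccccc1`: it is an open-chain imidate, a single molecule with no ring apart from the phenyl group. C4 carries three things: a double bond to N9, a single bond to O3, and a cyanomethyl group, which is a methylene joined to a cyano group. N9 bears a methyl group on top of its double bond to C4. O3 links C4 to the phenyl ring. C8 is the ring carbon attached to O3, and it holds no hydrogen; the other five ring carbons hold one hydrogen each.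

Now the connectivity of the change. O3 and N9, the atom that C8 leaves and the atom that C8 reaches, are both bonded to C4. The phenyl group therefore passes from oxygen to nitrogen, and it stays whole. Two changes of bond order belong to the same step: O3-C4 rises to a double bond, and C4-N9 drops to a single bond. The cyanomethyl group and the methyl group keep all their bonds, and no hydrogen changes partner. Reactant and product are isomers.

The product, `C[N:9]([C:4](=[O:3])CC#N)[c:8]1ccccc1`, is a tertiary amide. New in it are the carbonyl group at C4 and the C8-N9 bond: N9 now bears the methyl group, the phenyl ring and C4, and O3 is a carbonyl oxygen bonded to C4 alone.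

Both barriers are electronic energies in the gas phase, counted from the reactant at its lowest located minimum, on geometries from B3LYP-D3(BJ)/def2-SVP. Between B3LYP/def2-SVP and B3LYP-D3(BJ)/def2-SVP this step's barrier moves by -0.2 kcal/mol: from 42.7 kcal/mol to 42.5 kcal/mol. Its class, 102 steps computed alike, has a median of -0.3 kcal/mol for that change, with eight of ten from -1.2 kcal/mol to +0.2 kcal/mol: this step lies inside that span. The class's median move, -0.3 kcal/mol, is small: what counts on a next step of this class computed alike is the allowance: the barrier at B3LYP/def2-SVP with the median added came within 0.9 kcal/mol of the barrier at B3LYP-D3(BJ)/def2-SVP in eight of ten or more of these steps. Held against this step: the sum, 42.4 kcal/mol, lies 0.1 kcal/mol from the barrier at B3LYP-D3(BJ)/def2-SVP, 42.5 kcal/mol: inside the allowance.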